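On seeing the structures, the forecaster thought of a ring closure that joins the two ends of an open conjugated chain. The open species is `C=[C:4]=[C:3](O)[CH:2]=[N+:7]=[CH-:9]` and the ring is `C=[C:4]1[CH:9]=[N:7][CH:2]=[C:3]1O`. As drawn, C9 carries the formal negative charge and N7 the positive one, C4 is the middle carbon of the allene unit, and C3 bears the hydroxyl group. The new bond C4-C9 forms, and no bond of the chain breaks. The product as drawn is a neutral ring of five atoms that keeps a methylene group outside the ring on C4.

The forecaster reasoned that a charge-separated open chain would pass into a neutral ring, and that the step should therefore release a good deal of energy. It reasoned that C9 would act as a nucleophilic end and that C4 would be ready to accept the new bond. The main cost was expected to be geometric, since the linear allene carbon would have to bend and the chain would have to fold. The forecaster judged that this cost should stay small. With a reactive open chain, a stabilised ring and no bond to break, the forecaster concluded that the saddle point should come early, with the new bond still long. It expected a barrier in the low range.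

The geometry comes before the energies. At the saddle point the reacting atoms form a ring of five atoms, and the vibrational analysis shows a single imaginary frequency of 344i cm-1. The optimised structure has C4-C9 at 2.51 Å at the transition state, to be set against C4-C9 at 1.49 Å at the product end of the path. On this distance, the blind forecast of 2.20 Å for C4-C9 at the transition state is 0.31 Å shorter than the calculated value.

How far have the bonds come at that point? A convention is needed here: the charges are IAO charges and the bond orders are of Wiberg's kind, in the IAO basis, at B3LYP-D3(BJ)/def2-SVP. The calculation finds a C4-C9 bond order of 0.22 at the transition state, and C4-C9 stands at 17% of its change in bond order. Along the chain stand a C9-N7 bond order of 1.99, a C2-N7 bond order of 1.47 and a C3-C2 bond order of 1.17. The allene bond inside the closing ring shows a C3-C4 bond order of 1.57. The charges on the two ends can be followed along the path. C9 goes from -0.18 e on C9 at the reactant end of the path to -0.11 e on C9 at the transition state. C4 goes from -0.10 e on C4 at the reactant end of the path to -0.13 e on C4 at the transition state. As for the course of the path, the path has a single stage. Regarding the place of the saddle point along it: the blind forecast that the transition state would be early holds: this is an early transition state.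

The energies remain, and they need their own convention: unless something else is named, an energy here is an electronic energy at ωB97M-V/def2-TZVP on geometries from B3LYP-D3(BJ)/def2-SVP in the gas phase, and a barrier is counted from the minimum at the reactant end of the path. Between its two ends the path has a -61.4 kcal/mol reaction energy in electronic energy between the minima at the two ends of the path at ωB97M-V/def2-TZVP//B3LYP-D3(BJ)/def2-SVP in the gas phase. The climb to the saddle point comes out as a 7.4 kcal/mol barrier in electronic energy above the minimum at the reactant end of the path at ωB97M-V/def2-TZVP//B3LYP-D3(BJ)/def2-SVP in the gas phase. The blind forecast of 9.0 kcal/mol for the barrier in electronic energy above the minimum at the reactant end of the path at ωB97M-V/def2-TZVP//B3LYP-D3(BJ)/def2-SVP in the gas phase lies 1.6 kcal/mol over the calculated value and counts as a hit.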